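`COC(=O)[C:3]1=[C:9](c2ccc(C#N)cc2)[CH2:6][N:8]=[N:5][CH2:7]1`

An ester group sits on C3 and a cyanophenyl group sits on C9 in the ring on the left of `COC(=O)[C:3]1=[C:9](c2ccc(C#N)cc2)[CH2:6][N:8]=[N:5][CH2:7]1>>COC(=O)[C:3]([C:9](c1ccc(C#N)cc1)=[CH2:6])=[CH2:7].[N:8]#[N:5]`. C3 and C9 are joined by the ring's carbon-carbon double bond. C6 and C7 are methylene carbons, C6 bonded to C9 and C7 bonded to C3, so each of the two groups stands next to a methylene end. The ring has six atoms, and N8 and N5 close it between the two methylene carbons.

Reading across the arrow, C6-N8 breaks and C7-N5 breaks. C6-C9 rises to a double bond, C3-C7 rises to a double bond, N5-N8 rises to a triple bond, and C9-C3 drops to a single bond. N8 and N5 leave the carbon skeleton as `N#N`, and the open chain `C=C(C(=C)c1ccc(C#N)cc1)C(=O)OC` remains. The step drawn here, read from left to right, is a retro-Diels-Alder loss of dinitrogen from a 3,6-dihydropyridazine to a diene.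

How high is the barrier of this step, and how far does the number differ from one level to another? The saddle point and the minima on both sides were optimised at B3LYP-D3(BJ)/def2-SVP, and each further level is a single point on those geometries. The level is B3LYP-D3(BJ)/def2-SVP in the gas phase and the energies are given in electronic energy, unless something else is named; a barrier is counted from the reactant at its lowest located minimum.

What does each further level do to the barrier, and by how much? Begin with the levels that share one functional, one basis set after another. Going from B3LYP-D3(BJ)/def2-SVP to M06-2X/6-31G(d)//B3LYP-D3(BJ)/def2-SVP, in electronic energy in the gas phase, raises the barrier, counted from the reactant at its lowest located minimum, by 2.4 kcal/mol. Next in that series, going from B3LYP-D3(BJ)/def2-SVP to M06-2X/6-311+G(d,p)//B3LYP-D3(BJ)/def2-SVP, in electronic energy in the gas phase, raises the barrier, counted from the reactant at its lowest located minimum, by 1.5 kcal/mol. The series closes here: going from B3LYP-D3(BJ)/def2-SVP to M06-2X/def2-TZVP//B3LYP-D3(BJ)/def2-SVP, in electronic energy in the gas phase, raises the barrier, counted from the reactant at its lowest located minimum, by 1.4 kcal/mol. Two levels with other functionals remain. For the first of them, going from B3LYP-D3(BJ)/def2-SVP to PBE0-D3(BJ)/def2-TZVP//B3LYP-D3(BJ)/def2-SVP, in electronic energy in the gas phase, raises the barrier, counted from the reactant at its lowest located minimum, by 2.3 kcal/mol. For the second, going from B3LYP-D3(BJ)/def2-SVP to ωB97X-D/def2-TZVP//B3LYP-D3(BJ)/def2-SVP, in electronic energy in the gas phase, raises the barrier, counted from the reactant at its lowest located minimum, by 3.4 kcal/mol.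

What are the barriers themselves, level by level? Passing the saddle point takes a 10.2 kcal/mol barrier in electronic energy above the reactant at its lowest located minimum at B3LYP-D3(BJ)/def2-SVP in the gas phase. The series of basis sets opens with a 12.6 kcal/mol barrier in electronic energy above the reactant at its lowest located minimum at M06-2X/6-31G(d)//B3LYP-D3(BJ)/def2-SVP in the gas phase. Its next member gives an 11.7 kcal/mol barrier in electronic energy above the reactant at its lowest located minimum at M06-2X/6-311+G(d,p)//B3LYP-D3(BJ)/def2-SVP in the gas phase. Its closing member gives an 11.6 kcal/mol barrier in electronic energy above the reactant at its lowest located minimum at M06-2X/def2-TZVP//B3LYP-D3(BJ)/def2-SVP in the gas phase. The two remaining levels come in the same order. The calculation has a 12.5 kcal/mol barrier in electronic energy above the reactant at its lowest located minimum at PBE0-D3(BJ)/def2-TZVP//B3LYP-D3(BJ)/def2-SVP in the gas phase. The final entry is a 13.6 kcal/mol barrier in electronic energy above the reactant at its lowest located minimum at ωB97X-D/def2-TZVP//B3LYP-D3(BJ)/def2-SVP in the gas phase.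

What separates the ring on the left from the diene and dinitrogen on the right? Between the two sides stands a -29.3 kcal/mol reaction energy in electronic energy between the separate, relaxed molecules of the two sides at B3LYP-D3(BJ)/def2-SVP in the gas phase. The series of basis sets begins with a -30.6 kcal/mol reaction energy in electronic energy between the separate, relaxed molecules of the two sides at M06-2X/6-31G(d)//B3LYP-D3(BJ)/def2-SVP in the gas phase. Then comes a -35.4 kcal/mol reaction energy in electronic energy between the separate, relaxed molecules of the two sides at M06-2X/6-311+G(d,p)//B3LYP-D3(BJ)/def2-SVP in the gas phase. Its closing member gives a -36.6 kcal/mol reaction energy in electronic energy between the separate, relaxed molecules of the two sides at M06-2X/def2-TZVP//B3LYP-D3(BJ)/def2-SVP in the gas phase. The two other functionals remain. The first of them gives a -25.7 kcal/mol reaction energy in electronic energy between the separate, relaxed molecules of the two sides at PBE0-D3(BJ)/def2-TZVP//B3LYP-D3(BJ)/def2-SVP in the gas phase. The second gives a -33.8 kcal/mol reaction energy in electronic energy between the separate, relaxed molecules of the two sides at ωB97X-D/def2-TZVP//B3LYP-D3(BJ)/def2-SVP in the gas phase.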